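Let us start with what the drawing tells us. The reactant `FC(F)(F)[c:13]1[c:2]([O:11][CH2:3][CH:9]=[CH2:10])[cH:7][cH:8][cH:4][cH:1]1` is a benzene ring that carries an allyloxy group on C2 and a trifluoromethyl group on the neighbouring carbon, C13. The oxygen O11 is joined to the methylene carbon C3, then comes C9, and the chain ends in the methylene carbon C10. The other neighbour of C2 in the ring, C7, carries a hydrogen.

In the product `FC(F)(F)[C@@:13]1([CH2:10][CH:9]=[CH2:3])[C:2](=[O:11])[CH:7]=[CH:8][CH:4]=[CH:1]1` the allyl group sits on C13, the very carbon that holds the trifluoromethyl group. So C13-C10 forms and O11-C3 breaks. Around them the drawn bonds are redistributed: C2-O11 rises to a double bond, C3-C9 rises to a double bond, and C9-C10 drops to a single bond. C13 ends with four single bonds, and what remains of the ring is a dienone with double bonds drawn at C7-C8 and C4-C1.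

We trace the reacting atoms at the saddle point: C13, C2, O11, C3, C9, C10. These six form a ring there, in a chair shape, and some of the changing bonds, such as C7-C8, lie outside that ring.

Now the energies, and with them our convention: energies are given in electronic energy at B3LYP-D3(BJ)/def2-SVP in the gas phase, unless something else is named, and a barrier is counted from the reactant at its lowest located minimum. The saddle point and the minima on both sides were optimised at B3LYP-D3(BJ)/def2-SVP, and each other level is a single point on those structures.

What do we want to know? How far does the barrier of this step differ when we take it to the two other levels? And what do the reaction energies come to?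

We take the shifts before anything else. For the neighbouring level, in electronic energy in the gas phase, the change from B3LYP-D3(BJ)/def2-SVP to B3LYP/def2-SVP//B3LYP-D3(BJ)/def2-SVP raises the barrier, counted from the reactant at its lowest located minimum, by 4.3 kcal/mol. For the remaining level, in electronic energy in the gas phase, the change from B3LYP-D3(BJ)/def2-SVP to M06-2X/6-31G(d)//B3LYP-D3(BJ)/def2-SVP raises the barrier, counted from the reactant at its lowest located minimum, by 6.6 kcal/mol.

Then the barriers themselves, in that order of levels: the barrier in electronic energy above the reactant at its lowest located minimum in the gas phase, always with the saddle point and the minima on both sides as optimised at B3LYP-D3(BJ)/def2-SVP, comes to 35.7 kcal/mol at B3LYP-D3(BJ)/def2-SVP, 40.0 kcal/mol at B3LYP/def2-SVP and 42.4 kcal/mol at M06-2X/6-31G(d).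

That leaves the two sides of the step. At the geometry's own level we find a reaction energy of 12.7 kcal/mol in electronic energy between the separate, relaxed molecules of the two sides at B3LYP-D3(BJ)/def2-SVP in the gas phase. Next stands a reaction energy of 15.1 kcal/mol in electronic energy between the separate, relaxed molecules of the two sides at B3LYP/def2-SVP//B3LYP-D3(BJ)/def2-SVP in the gas phase. The third entry on our board is a reaction energy of 12.9 kcal/mol in electronic energy between the separate, relaxed molecules of the two sides at M06-2X/6-31G(d)//B3LYP-D3(BJ)/def2-SVP in the gas phase.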